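In `CO[c:7]1o[cH:5][cH:8][cH:9]1` a methoxy group sits on C7, one of the two ring carbons next to the ring oxygen; the other, C5, bears only hydrogen, as do C8 and C9. In `O=C[CH:1]=[CH2:6]` the formyl group stands on C1, and C6 is a plain methylene end. The product `CO[C@:7]12O[C@H:5]([CH:8]=[CH:9]1)[C@@H:1](C=O)[CH2:6]2` shows what has to happen. C7-C6 forms and C5-C1 forms, so the methoxy-bearing carbon is joined to the methylene end and the unsubstituted C5 to the carbon that carries the formyl group. C7-C9 drops to a single bond, C8-C5 drops to a single bond, C6-C1 drops to a single bond, and C9-C8 rises to a double bond. The ring oxygen ends as a bridge between C7 and C5.

The saddle point located for this step is exo, with the formyl-bearing partner s-cis, and its reacting atoms form a ring of six atoms. The geometries of the saddle point and of the minima on both sides were optimised at B3LYP-D3(BJ)/def2-SVP; every other level enters as a single point on them.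

Two questions are open. How high is the barrier, and how much energy is released? And how does each answer depend on the level named with it? One convention comes before any value: unless something else is named, an energy here is an electronic energy at B3LYP-D3(BJ)/def2-SVP in the gas phase, and a barrier is counted from the separated molecules.

At the geometry's own level the calculation yields a 13.1 kcal/mol barrier in electronic energy above the separated molecules at B3LYP-D3(BJ)/def2-SVP in the gas phase. Alongside it stands a reaction energy in electronic energy between the separate, relaxed molecules of the two sides at B3LYP-D3(BJ)/def2-SVP in the gas phase that comes to -11.4 kcal/mol.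

The next level in turn returns a 13.3 kcal/mol barrier in electronic energy above the separated molecules at M06-2X/6-31G(d)//B3LYP-D3(BJ)/def2-SVP in the gas phase. As for the shift, set against B3LYP-D3(BJ)/def2-SVP, M06-2X/6-31G(d)//B3LYP-D3(BJ)/def2-SVP moves the barrier, counted from the separated molecules, by 0.1 kcal/mol, which counts as about the same, both in electronic energy in the gas phase. For the two sides of the step, the same single points give a reaction energy in electronic energy between the separate, relaxed molecules of the two sides at M06-2X/6-31G(d)//B3LYP-D3(BJ)/def2-SVP in the gas phase that comes to -18.3 kcal/mol.

The remaining level comes with a triple-zeta basis set, and with it the computed result is a 17.6 kcal/mol barrier in electronic energy above the separated molecules at ωB97M-V/def2-TZVP//B3LYP-D3(BJ)/def2-SVP in the gas phase. Its companion value is a reaction energy in electronic energy between the separate, relaxed molecules of the two sides at ωB97M-V/def2-TZVP//B3LYP-D3(BJ)/def2-SVP in the gas phase that comes to -16.4 kcal/mol. What is shown concerns these three levels and this one saddle point only: set against B3LYP-D3(BJ)/def2-SVP, ωB97M-V/def2-TZVP//B3LYP-D3(BJ)/def2-SVP raises the barrier, counted from the separated molecules, by 4.4 kcal/mol, both in electronic energy in the gas phase.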